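`FC(F)(F)O[C:3]([CH2:2][O:5][CH:8]=[CH2:1])=[CH2:4]`

Let us start with the bonds. C1-C4 forms, and O5-C2 breaks. Those are the two events as drawn, and four further bonds have to adjust around them. C8-O5 rises to a double bond, and C2-C3 rises to a double bond. C1-C8 drops to a single bond, and C3-C4 drops to a single bond. We write the starting ether as `FC(F)(F)O[C:3]([CH2:2][O:5][CH:8]=[CH2:1])=[CH2:4]` and the aldehyde that comes out of it as `FC(F)(F)O[C:3](=[CH2:2])[CH2:4][CH2:1][CH:8]=[O:5]`. In the reactant, O5 links the vinyl group, C8 and C1, to the methylene carbon C2. C2 is attached to C3, which carries the trifluoromethoxy group and the terminal methylene C4. So the chain from C1 through C8, O5, C2 and C3 to C4 has its two methylene ends at C1 and C4, and these are the carbons that must meet.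

At the saddle point the reacting atoms form a ring of six atoms, and its shape is a boat. The saddle point and the minima on both sides of it were optimised at B3LYP-D3(BJ)/def2-SVP; every other level we bring in is a single point on those geometries.

What do we want to know? How high is the barrier at the geometry's own level? What does each of the other levels make of this same saddle point? And what does each give for the reaction energy?

We need a convention before any energy goes on the board: energies are given in electronic energy at B3LYP-D3(BJ)/def2-SVP in the gas phase, unless something else is named, and a barrier is counted from the reactant at its lowest located minimum.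

Now the barriers, one level after another. Going down our list of levels, the barrier in electronic energy above the reactant at its lowest located minimum in the gas phase, always with the saddle point and the minima on both sides as optimised at B3LYP-D3(BJ)/def2-SVP, comes to 32.4 kcal/mol at B3LYP-D3(BJ)/def2-SVP, 33.5 kcal/mol at B3LYP/6-31G(d), 37.6 kcal/mol at ωB97M-V/def2-TZVP and 37.0 kcal/mol at ωB97X-D/6-311+G(d,p).

Next, the reaction energies, in the same order of levels. For the geometry's own level we write down a reaction energy of -18.9 kcal/mol in electronic energy between the separate, relaxed molecules of the two sides at B3LYP-D3(BJ)/def2-SVP in the gas phase. Beside it goes a reaction energy of -19.6 kcal/mol in electronic energy between the separate, relaxed molecules of the two sides at B3LYP/6-31G(d)//B3LYP-D3(BJ)/def2-SVP in the gas phase. The third entry on the board is a reaction energy of -19.5 kcal/mol in electronic energy between the separate, relaxed molecules of the two sides at ωB97M-V/def2-TZVP//B3LYP-D3(BJ)/def2-SVP in the gas phase. The fourth entry is a reaction energy of -21.4 kcal/mol in electronic energy between the separate, relaxed molecules of the two sides at ωB97X-D/6-311+G(d,p)//B3LYP-D3(BJ)/def2-SVP in the gas phase.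

That leaves the shifts in the barrier, each taken against the level of the geometry. Set against B3LYP-D3(BJ)/def2-SVP, B3LYP/6-31G(d)//B3LYP-D3(BJ)/def2-SVP raises the barrier, counted from the reactant at its lowest located minimum, by 1.1 kcal/mol, both in electronic energy in the gas phase. Set against B3LYP-D3(BJ)/def2-SVP, ωB97M-V/def2-TZVP//B3LYP-D3(BJ)/def2-SVP raises the barrier, counted from the reactant at its lowest located minimum, by 5.2 kcal/mol, both in electronic energy in the gas phase. Set against B3LYP-D3(BJ)/def2-SVP, ωB97X-D/6-311+G(d,p)//B3LYP-D3(BJ)/def2-SVP raises the barrier, counted from the reactant at its lowest located minimum, by 4.6 kcal/mol, both in electronic energy in the gas phase.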